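`C[Si](C)(C)[C@H:4]1[C:2](=O)[CH:5]=[C:7]1c1ncco1>>C[Si](C)(C)/[CH:4]=[C:7](\c1ncco1)[CH:5]=[C:2]=O`

`CC[C:7]1=[CH:5][C:2](=O)[C@@H:4]1[Si](C)(C)C>>CC/[C:7]([CH:5]=[C:2]=O)=[CH:4]\[Si](C)(C)C`

The two reactions drawn here belong to one class: read from left to right, each is an electrocyclic ring opening of a cyclobutenone to a vinylketene.

The one change between the two starting materials is the group on C7: the oxazol-2-yl member carries an oxazol-2-yl ring there, the ethyl member a plain ethyl chain. That oxazol-2-yl ring has five atoms, among them one oxygen and one nitrogen, and it is attached through the carbon that stands between those two. Everything else is the same in both molecules. Each is a four-membered carbon ring, with the ketone at C2, a ring double bond between C5 and C7, and a hydrogen and a trimethylsilyl group on C4. In both reactions the ring opens at C2-C4, which breaks. In the same step C2-C5 rises to a double bond, C7-C4 rises to a double bond and C5-C7 drops to a single bond. The varied group stays on C7 throughout. C7 lies next to C4, one end of the breaking bond, and its own bonds to C4 and C5 are both rewritten. Each product is an open chain: C4 keeps its silyl group and is double-bonded to C7, and C5 carries the ketene end, with C2 still holding its oxygen.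

Which barrier is the lower is said only for gaps over 1.0 kcal/mol; the numbers compared are electronic energies in the gas phase; the zero of both barriers is the reactant at its lowest located minimum; the energies at both levels rest on the geometries optimised at B3LYP-D3(BJ)/def2-SVP.

At M06-2X/def2-TZVP the calculation gives 27.2 kcal/mol for the oxazol-2-yl member and 28.3 kcal/mol for the ethyl member: the oxazol-2-yl member has the lower barrier, by 1.1 kcal/mol.

At ωB97M-V/def2-TZVP, the oxazol-2-yl member has a barrier of 27.9 kcal/mol and the ethyl member one of 28.9 kcal/mol, a gap of 1.0 kcal/mol: too close to call.

The oxazol-2-yl member's barrier moves by +0.7 kcal/mol from M06-2X/def2-TZVP to ωB97M-V/def2-TZVP, the ethyl member's by +0.6 kcal/mol; the gap between the two, counted as the ethyl member's barrier less the oxazol-2-yl member's, changes from +1.1 kcal/mol to +1.0 kcal/mol, by 0.1 kcal/mol.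

For the 350 pairs counted in this class, which 307 reactions make up, barriers move by 0.8 kcal/mol in the median, gaps by 0.2 kcal/mol, each taken without its sign; in eight of ten pairs the gap moves by 0.4 kcal/mol at most; among the 223 pairs with a called gap at M06-2X/def2-TZVP the order is the same at ωB97M-V/def2-TZVP for 205, the other way round for none and too close to call for 18; this pair is among those counted.

As for a further pair of this class, the gap at ωB97M-V/def2-TZVP is usually found within 0.4 kcal/mol of the gap at M06-2X/def2-TZVP; the barriers themselves move at least twice as far: 0.8 kcal/mol in the median against 0.2 kcal/mol; these numbers leave aside how near either level comes to the truth.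

This pair's own move of the gap, 0.1 kcal/mol, lies within the 0.4 kcal/mol that covers eight cases of ten; the oxazol-2-yl member has the lower barrier at M06-2X/def2-TZVP; at ωB97M-V/def2-TZVP the two are too close to call.

How often such an estimate holds was counted on some computed cases of the class; for further cases it may hold less often.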